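`C/[N+:9]([O-:8])=[CH:3]/c1ccccc1Cl.FC(F)(F)OC[C:5]#[CH:6]`

I start with the ring of reacting atoms at the saddle point: five atoms, C3, N9, O8, C5 and C6. I write the step down so that I can read them off.

`C/[N+:9]([O-:8])=[CH:3]/c1ccccc1Cl.FC(F)(F)OC[C:5]#[CH:6]>>C[N:9]1[O:8][C:5](COC(F)(F)F)=[CH:6][C@H:3]1c1ccccc1Cl`

As drawn, from left to right, this step is a 1,3-dipolar cycloaddition of a nitrone to an alkyne.

Now I read the structures. N9 carries a methyl group, a formal positive charge and O8, which has the formal negative charge. C3 is double-bonded to N9 and bears the chlorophenyl group. In the other partner, C5 and C6 share a triple bond. C5 holds the methylene group with the trifluoromethoxy group, and C6 holds a hydrogen. Two bonds form: C3-C6 and O8-C5. C3-N9 drops to a single bond. C6-C5 is drawn triple on the left and double on the right. The product is a five-membered ring.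

Next, the level. The saddle point and the minima on both sides were optimised at B3LYP-D3(BJ)/def2-SVP. Every other level is a single point on those structures. I have three questions. How high is the barrier at the geometry's own level? What does each other level give? How far does each stand from the first?

Here the level is B3LYP-D3(BJ)/def2-SVP in the gas phase, energies are told in electronic energy and a barrier is measured from the separated molecules, save where something else is named. I begin where the geometry was found, with a barrier of 6.7 kcal/mol above the separated molecules, in electronic energy at B3LYP-D3(BJ)/def2-SVP in the gas phase. I hold the structures fixed and take the first single point, which yields a barrier of 8.2 kcal/mol above the separated molecules, in electronic energy at M06-2X/6-31G(d)//B3LYP-D3(BJ)/def2-SVP in the gas phase. Changing the basis set gives a barrier of 10.5 kcal/mol above the separated molecules, in electronic energy at M06-2X/6-311+G(d,p)//B3LYP-D3(BJ)/def2-SVP in the gas phase. One further basis set brings a barrier of 12.7 kcal/mol above the separated molecules, in electronic energy at M06-2X/def2-TZVP//B3LYP-D3(BJ)/def2-SVP in the gas phase. I finish with another functional, which gives a barrier of 11.8 kcal/mol above the separated molecules, in electronic energy at ωB97X-D/6-311+G(d,p)//B3LYP-D3(BJ)/def2-SVP in the gas phase.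

Now the two ends of the path. Where does the product lie against the reactants? I take the levels in the same order. The geometry's own level gives a reaction energy of -47.9 kcal/mol between the separate, relaxed molecules of the two sides, in electronic energy at B3LYP-D3(BJ)/def2-SVP in the gas phase. The first single point yields a reaction energy of -55.1 kcal/mol between the separate, relaxed molecules of the two sides, in electronic energy at M06-2X/6-31G(d)//B3LYP-D3(BJ)/def2-SVP in the gas phase. The next gives a reaction energy of -49.3 kcal/mol between the separate, relaxed molecules of the two sides, in electronic energy at M06-2X/6-311+G(d,p)//B3LYP-D3(BJ)/def2-SVP in the gas phase. Then comes a reaction energy of -47.1 kcal/mol between the separate, relaxed molecules of the two sides, in electronic energy at M06-2X/def2-TZVP//B3LYP-D3(BJ)/def2-SVP in the gas phase. My last entry is a reaction energy of -48.5 kcal/mol between the separate, relaxed molecules of the two sides, in electronic energy at ωB97X-D/6-311+G(d,p)//B3LYP-D3(BJ)/def2-SVP in the gas phase.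

That leaves my third question. I set each barrier against the one at the geometry's own level and keep the same order.

From B3LYP-D3(BJ)/def2-SVP to M06-2X/6-31G(d)//B3LYP-D3(BJ)/def2-SVP the barrier, counted from the separated molecules, rises by 1.5 kcal/mol; both barriers are in electronic energy in the gas phase. Changing the basis set, I find that from B3LYP-D3(BJ)/def2-SVP to M06-2X/6-311+G(d,p)//B3LYP-D3(BJ)/def2-SVP the barrier, counted from the separated molecules, rises by 3.8 kcal/mol; both barriers are in electronic energy in the gas phase. With the third basis set, from B3LYP-D3(BJ)/def2-SVP to M06-2X/def2-TZVP//B3LYP-D3(BJ)/def2-SVP the barrier, counted from the separated molecules, rises by 6.0 kcal/mol; both barriers are in electronic energy in the gas phase. For the other functional, from B3LYP-D3(BJ)/def2-SVP to ωB97X-D/6-311+G(d,p)//B3LYP-D3(BJ)/def2-SVP the barrier, counted from the separated molecules, rises by 5.1 kcal/mol; both barriers are in electronic energy in the gas phase.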